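I start with the azide, `N#CC[N:8]=[N+:1]=[N-:5]`. N8 carries the cyanomethyl group, and a methylene links the cyano group to N8. N1 stands in the middle of the chain. N5 is the terminal nitrogen and carries nothing. Now the alkene, `[CH2:3]=[C:7](C)CO`. C7 carries a methyl group and a hydroxymethyl group. C3 is a bare methylene end.

Which end of the azide goes to which carbon? There are two answers, and I write both down. The substituted carbon at substituted nitrogen path joins C7 to N8 and C3 to N5: `N#CC[N:8]=[N+:1]=[N-:5].C[C:7](CO)=[CH2:3]>>C[C@:7]1(CO)[N:8](CC#N)[N:1]=[N:5][CH2:3]1`. Its ring is `C[C@@]1(CO)CN=NN1CC#N`. The substituted carbon at terminal nitrogen path swaps the ends: `N#CC[N:8]=[N+:1]=[N-:5].C[C:7](CO)=[CH2:3]>>C[C@@:7]1(CO)[N:5]=[N:1][N:8](CC#N)[CH2:3]1`. Here N8-C3 and N5-C7 form, and the ring is `C[C@:7]1(CO)[CH2:3][N:8](CC#N)[N:1]=[N:5]1`. Each ring has five atoms. In both paths C3-C7 drops to a single bond, and N8-N1 drops to a single bond. In each ring C7 carries the methyl group, the hydroxymethyl group, C3 and one nitrogen. The two paths start alike. They part only in the pairing of the ends.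

I have no numbers yet, only a forecast made from the structures. The forecaster reasoned that the cyanomethyl group would pull density from the azide. It reasoned that the two groups on C7 would make the alkene the electron-rich partner. The filled orbital of the alkene should then meet the empty orbital of the azide. The forecaster thought that the largest lobe of that empty orbital would sit on N5. It thought that the larger lobe of the filled orbital would sit on C3. Large lobe on large lobe would put N5 on C3 and would leave C7 for N8. The forecaster pictured N5-C3 forming first and positive character building on C7. In the rival pairing positive character would build on C3, and the forecaster thought that C3 would carry it poorly. The forecaster expected that the substituted carbon at substituted nitrogen path would have the lower barrier. The forecaster guessed a size for the gap between the two.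

What follows is electronic energy at ωB97M-V/def2-TZVP on geometries from B3LYP-D3(BJ)/def2-SVP in the gas phase wherever nothing else is named, with each barrier counted from the separated molecules. The blind forecast that the substituted carbon at substituted nitrogen path would have the lower barrier holds: the barrier in electronic energy above the separated molecules at ωB97M-V/def2-TZVP//B3LYP-D3(BJ)/def2-SVP in the gas phase on the substituted carbon at terminal nitrogen path, 18.4 kcal/mol, is higher than that on the substituted carbon at substituted nitrogen path, 17.1 kcal/mol. On the size of the gap, the blind forecast of 2.5 kcal/mol for the gap by which the substituted carbon at substituted nitrogen path would lie below the other, both barriers taken in electronic energy above the separated molecules at ωB97M-V/def2-TZVP//B3LYP-D3(BJ)/def2-SVP in the gas phase, came out 1.2 kcal/mol too large, which counts as a hit.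

Now I go to the saddle points themselves. At each transition state the reacting atoms form a ring of five atoms. Charges are IAO charges and bond orders are Wiberg bond orders in the IAO basis, at B3LYP-D3(BJ)/def2-SVP. I take the pairing of C7 with N8 and look at its two forming bonds. There, N5-C3 at the transition state of the substituted carbon at substituted nitrogen path, 2.15 Å, is shorter than N8-C7, 2.21 Å. Then I swap the ends and look again. Here, N8-C3 at the transition state of the substituted carbon at terminal nitrogen path, 2.18 Å, is shorter than N5-C7, 2.22 Å. One statement covers the position of both saddle points: the transition state is early in both paths.

Next I look at the azide nitrogens. N8 is the atom with the cyanomethyl group. The charge on N8 at the transition state of the substituted carbon at terminal nitrogen path, -0.20 e, is more positive than that at the transition state of the substituted carbon at substituted nitrogen path, -0.23 e. The bare end N5 comes next, with -0.15 e on N5 at the transition state of the substituted carbon at substituted nitrogen path and -0.17 e on N5 at the transition state of the substituted carbon at terminal nitrogen path.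

Now I go on to the two rings. Forming `C[C@@]1(CO)CN=NN1CC#N` comes with a reaction energy on the substituted carbon at substituted nitrogen path of -35.6 kcal/mol in electronic energy between the separate, relaxed molecules of the two sides at ωB97M-V/def2-TZVP//B3LYP-D3(BJ)/def2-SVP in the gas phase. Forming `C[C@]1(CO)CN(CC#N)N=N1` comes with a reaction energy on the substituted carbon at terminal nitrogen path of -36.6 kcal/mol in electronic energy between the separate, relaxed molecules of the two sides at ωB97M-V/def2-TZVP//B3LYP-D3(BJ)/def2-SVP in the gas phase.

I return to the fork and set the two paths side by side. The substituted carbon at substituted nitrogen path is favoured over the substituted carbon at terminal nitrogen path, of the paths computed. In numbers, the barrier in electronic energy above the separated molecules at ωB97M-V/def2-TZVP//B3LYP-D3(BJ)/def2-SVP in the gas phase of the substituted carbon at terminal nitrogen path lies 1.3 kcal/mol above that of the substituted carbon at substituted nitrogen path. I make one last comparison of the same two saddle points. The barrier in electronic energy above the separated molecules at B3LYP-D3(BJ)/def2-SVP in the gas phase on the substituted carbon at substituted nitrogen path, 9.8 kcal/mol, and that on the substituted carbon at terminal nitrogen path, 10.8 kcal/mol, are about the same.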